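`Fc1ccc([C@@H:3]2[CH2:4][CH:2]=[N:8]2)cc1>>Fc1ccc(/[CH:3]=[N:8]/[CH:2]=[CH2:4])cc1`

`C[Si](C)(C)O[C@H:3]1[CH2:4][CH:2]=[N:8]1>>C[Si](C)(C)O/[CH:3]=[N:8]/[CH:2]=[CH2:4]`

The two reactions shown share their class: either one, taken from left to right as drawn, is a four-electron ring opening of a 1-azetine.

The two drawings differ in one group: a 4-fluorophenyl group in the 4-fluorophenyl member, joined through a ring carbon, and a trimethylsiloxy group in the trimethylsiloxy member, joined through its oxygen. The left-hand side of each reaction is a single molecule with a four-membered ring of three carbons and one nitrogen. Around that ring, C2 is joined to N8 by a double bond, and single bonds link N8 to C3, C3 to C4 and C4 to C2. The right-hand side is also a single molecule, an open chain with its atoms in the sequence C3, N8, C2, C4, and C4 ends it as a terminal methylene. In both reactions C4-C3 breaks, and the ring is gone with it. N8-C3 rises to a double bond, C4-C2 rises to a double bond, and C2-N8 drops to a single bond. On each side the changed group sits directly on C3, an atom whose bonds change: a ring atom on the left-hand side, the end of the chain on the right-hand side.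

Either member's reaction energy is a difference between the reactant and the product, each at its lowest located minimum: right-hand side less left-hand side; in the solvent model no structure is relaxed again: reactants and products stand as optimised in the gas phase; lower means further towards the negative; at 1.0 kcal/mol or less apart, two reaction energies are too close to call; neither the kind of energy nor the level changes: each number is an electronic reaction energy at B3LYP-D3(BJ)/def2-SVP.

In the gas phase, -16.2 kcal/mol is computed as the reaction energy of the 4-fluorophenyl member, -21.2 kcal/mol as that of the trimethylsiloxy member; the difference comes to 5.0 kcal/mol, and the lower value belongs to the trimethylsiloxy member.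

The 4-fluorophenyl member has a reaction energy of -15.7 kcal/mol in a conductor-like polarizable continuum model of toluene, the trimethylsiloxy member one of -20.7 kcal/mol; the difference comes to 5.0 kcal/mol, and the lower value belongs to the trimethylsiloxy member.

Run the trimethylsiloxy member's reaction forwards and the 4-fluorophenyl member's backwards, on paper: the energy of that exchange is the trimethylsiloxy member's reaction energy less the 4-fluorophenyl member's.

The step from the gas phase to the conductor-like model of toluene changes the reaction energy of the 4-fluorophenyl member by +0.5 kcal/mol and that of the trimethylsiloxy member by +0.5 kcal/mol: the difference stays at -5.0 kcal/mol, the same to the tenth.

The count for this class covers 313 pairs built from 264 reactions: by size, reaction energies shift by 0.5 kcal/mol in the median and differences change by 0.2 kcal/mol; eight in ten differences change by no more than 0.5 kcal/mol; for the 232 pairs that can be ranked in the gas phase, the ranking in the conductor-like model of toluene is the same in 225, reversed in none and too close to call in 7; this pair is part of that count.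

On a further pair from this class, carry the difference in the gas phase over unchanged; eight times out of ten the difference in the conductor-like model of toluene lies within 0.5 kcal/mol of that; the ranking is kept in 225 of 232 ranked pairs; for a single reaction energy the median shift is 0.5 kcal/mol, two times the difference's 0.2 kcal/mol or more; the counts compare one setting with the other and give no verdict on the continuum model.

In this pair the difference is the same to the tenth at both settings, within the rule's 0.5 kcal/mol; in the gas phase as in the conductor-like model of toluene, the lower reaction energy belongs to the trimethylsiloxy member.

How often such an estimate holds was counted on some computed cases of the class; for further cases it may hold less often.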